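On seeing the two structures, the forecaster thought of a dipolar cycloaddition in which a three-atom unit adds across a carbon-carbon double bond. The reaction is `[N-:7]=[N+:2]=[O:8].CC(C)OC(=O)[CH:5]=[CH2:3]>>CC(C)OC(=O)[C@H:5]1[O:8][N:2]=[N:7][CH2:3]1`, and partner A is `[N-:7]=[N+:2]=[O:8]`, which bears N2, N7 and O8, and partner B is `[CH2:3]=[CH:5]C(=O)OC(C)C`, which bears C3 and C5. As drawn, O8-C5 forms and N7-C3 forms, so a five-membered ring with two nitrogen atoms and one oxygen atom closes in the product `CC(C)OC(=O)[C@@H:5]1[CH2:3][N:7]=[N:2][O:8]1`. C5 carries the isopropyl ester group, and C3 is the unsubstituted methylene end of the alkene.

The forecaster reasoned that partner A should be a poor dipole, because its pi system was thought to be very stable and its terminal atoms were thought to be weak nucleophiles. From this it expected a barrier above that of the commoner dipoles, and it expected the ester group to help somewhat by bringing down the acceptor orbital of the alkene. The forecaster argued that the leading interaction would be donation from the terminal nitrogen into that orbital, whose largest coefficient it expected on C3. The nitrogen-carbon contact should therefore be short at the saddle point, and the oxygen-carbon contact should be considerably longer. The forecaster assumed that the conjugated ester would stabilise negative character growing on C5. Because the dipole was thought to be so unreactive, the forecaster expected the saddle point to come only after both partners had been distorted, and it would then lie about midway along the path.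

The geometry of the optimised saddle point comes before any energy. There the reacting atoms form a ring of five atoms, with the ester carbonyl group s-cis to the reacting carbon-carbon double bond, and the structure has a single imaginary frequency of 489i cm-1. On the side of the ester-bearing carbon, the calculation finds O8-C5 measuring 2.11 Å at the transition state, against O8-C5 measuring 1.44 Å at the product end of the path. For this contact, the blind forecast of 2.40 Å for O8-C5 at the transition state was 0.29 Å too long. At the methylene end, the same structure shows N7-C3 measuring 1.92 Å, to be set beside N7-C3 measuring 1.47 Å at the product end of the path. The blind forecast of 2.05 Å for N7-C3 at the transition state was 0.13 Å too long, which counts as a hit.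

Lengths alone do not say how much bonding has developed, and for that a convention is needed: by bond order is meant the Wiberg bond order in the IAO basis, by charge the IAO charge, at B3LYP-D3(BJ)/def2-SVP. On this measure the bond order of O8-C5 at the transition state, 0.32, is smaller than that of N7-C3, 0.50. Expressed as progress, O8-C5 stands at 34% of its change in bond order at the transition state, and N7-C3 stands at 50% of its change in bond order. In the imaginary mode itself, of the stretching of the two forming bonds in the imaginary mode, N7-C3 makes up 66%. The bonds already present in the partners have a bond order of 1.41 for O8-N2 at the transition state, a bond order of 1.44 for C5-C3 and a bond order of 2.07 for N7-N2. As to the course of the path, along the path the bonds change in one stage, with a synchronicity of 0.81 at the transition state. Averaged over both contacts, the two forming bonds have made 42% of their change in bond order on average at the transition state. Where the saddle point lies on the path: the blind forecast that the transition state would be central holds: the transition state is central.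

The flow of charge between the partners is a separate question. In the computed structure, partner A has taken up 0.12 e of charge at the transition state. For the frontier orbitals, the gap from the HOMO of partner A to the LUMO of partner B at B3LYP-D3(BJ)/def2-SVP, 8.0 eV, is larger than the gap from the HOMO of partner B to the LUMO of partner A at B3LYP-D3(BJ)/def2-SVP, 7.0 eV. On both the charge and the gaps, the forecaster's guess that the leading interaction would be donation from partner A to the alkene does not hold at this level.

The energies need their convention stated once: what follows is electronic energy at ωB97M-V/def2-TZVP on geometries from B3LYP-D3(BJ)/def2-SVP in the gas phase wherever nothing else is named, with each barrier counted from the complex of the two partners. A decomposition is available from the separated molecules only, and there the 34.4 kcal/mol of electronic energy to distort partner A, the 8.2 kcal/mol of electronic energy to distort partner B and the electronic interaction energy of -19.8 kcal/mol between them add up to the barrier of 22.8 kcal/mol in electronic energy above the separated molecules at B3LYP-D3(BJ)/def2-SVP in the gas phase. Continuum models of the medium were also tried, and going from the gas phase to the SMD (solvation model based on density) continuum model of acetonitrile at B3LYP-D3(BJ)/def2-SVP, in electronic energy, lowers the barrier, counted from the separated molecules, by 1.3 kcal/mol. The thermodynamic side of the step is a reaction energy in electronic energy between the minima at the two ends of the path at ωB97M-V/def2-TZVP//B3LYP-D3(BJ)/def2-SVP in the gas phase that comes to -5.2 kcal/mol. What remains is the height of the saddle point above the complex, for which the calculation gives a barrier in electronic energy above the complex of the two partners at ωB97M-V/def2-TZVP//B3LYP-D3(BJ)/def2-SVP in the gas phase that comes to 31.8 kcal/mol. Against this value, the blind forecast of 26.0 kcal/mol for the barrier in electronic energy above the complex of the two partners at ωB97M-V/def2-TZVP//B3LYP-D3(BJ)/def2-SVP in the gas phase was 5.8 kcal/mol too low.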